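The part that moves, in both drawings, is the link between a carbonyl carbon and the nitrogen of a saturated ring. The step, each time, is a rotation about the bond from carbon to nitrogen of a tertiary amide. The first case is `[CH2:3]([C@@H]1c2cc(-c3ccccc3)ccc2OC(N)=C1C(=O)OCC)[C:6]([N:5]1[CH2:1]CNC[CH2:4]1)=[O:2]` (molecule A), where C6-N5 joins the carbonyl to a piperazine ring whose carbons C1 and C4 flank N5. The second case is `c1ccccc1C(Nc1cc2[CH:8]=[C:9]([C:7]([N:10]3[CH2:12]CCC[CH2:11]3)=[O:13])S(c2cc1)(=O)=O)=O` (molecule B), where C7-N10 joins the carbonyl to a piperidine ring whose carbons C11 and C12 flank N10. OrbMol v2 (a neural network potential) supplied both geometries and energies. At the axis the two are alike: each nitrogen carries a carbonyl and two ring methylene groups, and each carbonyl carbon has one further carbon neighbour. That neighbour is what differs. C3 of molecule A is a methylene group leading to a pyran ring fused to benzene, with amino and ethyl ester groups on the pyran ring. C9 of molecule B is a ring carbon double-bonded to C8 and bonded to the sulfur of a sulfone, in a ring fused to a benzene ring that carries a benzamide group.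

The path of molecule A comes first. The side of O2 of molecule A is held by C4 in the first minimum and by C1 in the second minimum. In the first minimum the torsion O2-C6-N5-C1 of molecule A is about 170°, at the transition state 61°, in the second minimum about 5°; at the transition state the torsion O2-C6-N5-C4 of molecule A comes to -61°; it is about 10° in the first minimum and about -175° in the second minimum. At the saddle point C4 and C1 of molecule A straddle the carbonyl plane and lean toward O2. In the first minimum C6-N5 of molecule A is 1.37 Å, at the saddle point 1.44 Å, in the second minimum 1.36 Å; at the transition state the total of the bond angles around N5 of molecule A comes to about 330°; it is 358° in the first minimum and 360° in the second minimum. In the first minimum C6-C3 of molecule A is 1.52 Å, at the saddle point 1.51 Å, in the second minimum 1.52 Å, and C6-O2 of molecule A moves from 1.22 Å through 1.20 Å in the transition state to 1.22 Å. The potential imitates ωB97M-V in def2-TZVPD.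

The same reading now goes to the second drawing. C12 and C11 of molecule B trade places: C12 is on the side of O13 in the first minimum, C11 in the second minimum. C12 and C11 of molecule B are alike in the drawing, so any gap between the ends comes from the shape of the rest. The torsion O13-C7-N10-C12 of molecule B goes from about 5° in the first minimum to 64° in the transition structure and to about 160° in the second minimum; at the saddle point the torsion O13-C7-N10-C11 of molecule B comes to -64°; it is about -160° in the first minimum and about -5° in the second minimum. At the transition state C12 and C11 of molecule B straddle the carbonyl plane and lean toward O13. C7-N10 of molecule B moves from 1.35 Å through 1.42 Å in the transition state to 1.35 Å; the total of the bond angles around N10 of molecule B goes from 358° in the first minimum to about 335° at the saddle point and to 358° in the second minimum. C7-C9 of molecule B goes from 1.50 Å in the first minimum to 1.48 Å at the saddle and to 1.50 Å in the second minimum, and C7-O13 of molecule B moves from 1.22 Å through 1.20 Å at the transition state to 1.22 Å. The group joined through C9-C7 of molecule B turns as well; the twist about C9-C7 (zero when flat) of molecule B is about 50° in the first minimum, about 0° in the transition state and about 50° in the second minimum.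

Barriers count from the starting form, as gas-phase electronic energy. The paths cross a saddle point 17.7 kcal/mol above the start for molecule A and an 11.9 kcal/mol barrier for molecule B. Each barrier comes from one starting conformer only. The end minus the start of molecule A is 0.5 kcal/mol, too little to call one the lower. Each molecule has one computed saddle point here, and others may exist. The end minus the start of molecule B comes to 0.1 kcal/mol, and the two count as level. Molecule A has the higher barrier, 5.8 kcal/mol above that of molecule B. The carbonyl neighbours at the two axes are a methylene group in one and a ring carbon in the other, and the ring systems beyond them are unlike as well. The molecules differ in more than the groups beside the axis.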